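`[CH2:2]=[N+:3]=[N-:4].C[C:9]([N+](=O)[O-])=[CH2:5]`

Diazomethane, `[CH2:2]=[N+:3]=[N-:4]`, adds across the double bond of a propene that carries one extra group on its inner carbon. That carbon, C9, bears a methyl group in both reactions, and the second group on it is what changes: a nitro group in `[CH2:5]=[C:9](C)[N+](=O)[O-]`, a methoxy group in `[CH2:5]=[C:9](C)OC`. Everything else in the two reactions is drawn alike. The varied group stands directly on an atom that gains a bond: C2-C9 forms at C9, while N4-C5 forms at the unsubstituted methylene end, C5. Two bonds form, C9-C5 drops to a single bond, and C2-N3 drops to a single bond as well.

From these structures the forecaster reasoned that diazomethane would react by donating into the empty orbital of the alkene. The forecaster thought that a strong acceptor such as the nitro group would lower that orbital and speed the addition. It reasoned that the methoxy group would act as a donor, raise the orbital and slow the addition. The forecaster concluded that the nitro member would have the lower barrier, and it guessed a size for the gap. What follows is electronic energy at ωB97M-V/def2-TZVP on geometries from B3LYP-D3(BJ)/def2-SVP in the gas phase wherever nothing else is named, with each barrier counted from the separated molecules. The blind forecast that the nitro member would have the lower barrier holds: the barrier in electronic energy above the separated molecules at ωB97M-V/def2-TZVP//B3LYP-D3(BJ)/def2-SVP in the gas phase for the nitro member, 13.1 kcal/mol, is lower than that for the methoxy member, 24.3 kcal/mol. On the size of the gap, the blind forecast of 7.0 kcal/mol for the gap by which the nitro member would lie below the other, both barriers taken in electronic energy above the separated molecules at ωB97M-V/def2-TZVP//B3LYP-D3(BJ)/def2-SVP in the gas phase, came out 4.2 kcal/mol too small. In the calculation, the barrier in electronic energy above the separated molecules at ωB97M-V/def2-TZVP//B3LYP-D3(BJ)/def2-SVP in the gas phase of the methoxy member lies 11.2 kcal/mol above that of the nitro member. For comparison, the barrier in electronic energy above the separated molecules at B3LYP-D3(BJ)/def2-SVP in the gas phase for the nitro member, 9.6 kcal/mol, is lower than that for the methoxy member, 20.5 kcal/mol.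

The next question concerns the reacting atoms at each transition state. Charges are IAO charges and bond orders are Wiberg bond orders in the IAO basis, at B3LYP-D3(BJ)/def2-SVP. C2-C9 closes onto the atom that carries the varied group, and N4-C5 closes at the other end of the alkene. N4-C5 and C2-C9 are about equally far along at the transition state of the nitro member. Set side by side, the two members are about the same in the mean share of their change in bond order that the two forming bonds have made and the synchronicity, all at the transition state. The transition state is early in both members. The step ends in the five-membered ring of `CC1([N+](=O)[O-])CN=NC1` or `COC1(C)CN=NC1`, and there the reaction energy in electronic energy between the separate, relaxed molecules of the two sides at ωB97M-V/def2-TZVP//B3LYP-D3(BJ)/def2-SVP in the gas phase for the methoxy member, -32.2 kcal/mol, is higher than that for the nitro member, -38.3 kcal/mol.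

What differs between the two transition states is found in the charges. At C9, the atom with the varied group, the charge on C9 at the transition state of the methoxy member, 0.21 e, is more positive than that at the transition state of the nitro member, 0.03 e. At C2, the methylene end of diazomethane, the charge on C2 at the transition state of the nitro member, -0.27 e, is more positive than that at the transition state of the methoxy member, -0.30 e. On the nitrogen side the calculation has N4 with a charge of -0.07 e at the transition state of the nitro member and N4 with a charge of -0.09 e at the transition state of the methoxy member. At the remaining alkene carbon, the charge on C5 at the transition state of the methoxy member, -0.38 e, is more negative than that at the transition state of the nitro member, -0.29 e. Does the charge on C5 go along with the barrier here?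

In this pair the lower barrier in electronic energy above the separated molecules at ωB97M-V/def2-TZVP//B3LYP-D3(BJ)/def2-SVP in the gas phase goes with the less negative charge on C5 at the transition state.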